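Two bonds break and one forms in `C[C:2](C)([C:7]#N)[CH:8](O)[OH:1]>>C[C:2](C)=[CH:8]O.N#[C:7][OH:1]`. C2-C7 breaks, C8-O1 breaks, and O1-C7 forms. That much can be read off the drawing, and it is worth checking atom by atom. In the reactant `C[C:2](C)([C:7]#N)[CH:8](O)[OH:1]`, C2 carries two methyl groups, the cyano carbon C7 and the carbon C8. C8 in turn carries one hydrogen and two hydroxyl groups, one of which holds O1. In the products, O1 sits on C7 with its hydrogen kept, giving `N#CO`, and what remains is `C[C:2](C)=[CH:8]O`, where C2-C8 rises to a double bond. The second hydroxyl group stays on C8 on both sides.

The four reacting atoms O1, C7, C2 and C8 form a ring of four atoms at the transition state. The drawing says nothing about what that ring looks like. How long are its three forming and breaking bonds? Has the cyano carbon let go of C2 as much as it has taken hold of O1? What does all this cost?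

The energies are electronic energies at B3LYP-D3/TZVP in the gas phase, each side as the set optimised it, each molecule on its own: the energies and the saddle point come from the RGD1 data set, which assigned the saddle point to this reaction with a trained classifier and reports no path followed from it at a DFT level. Ours are the bond orders (Wiberg, IAO basis) and the IAO charges, at B3LYP-D3(BJ)/def2-SVP on the set's geometries.

The distances are the thing to know before anything else. The optimised saddle point has O1-C7 at 1.59 Å and C2-C7 at 1.58 Å and C8-O1 at 2.00 Å at the transition state. Distances alone say nothing about shares of change, and bonds of different kinds cannot be compared by length. The bond orders are the next thing to ask for. On the two breaking bonds, the bond order of C8-O1 at the transition state, 0.37, is smaller than that of C2-C7, 0.81. Set against each bond's own change between the two sides, C8-O1 has made 63% of its change in bond order at the transition state, while C2-C7 has made 20% of its change in bond order. The verdict on this pair is that C8-O1 is further along than C2-C7 at the transition state.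

What about the new bond to the cyano carbon? Here O1-C7 has made 54% of its change in bond order at the transition state, and at the transition state, C2-C7 is less advanced than O1-C7. Does C2-C8 show its double bond at this geometry? The analysis gives C2-C8 with a bond order of 1.06 at the transition state.

Which side does the saddle point look like as a whole? In the bond orders, on average the three forming and breaking bonds stand at 46% of their change in bond order, and the saddle point is central.

Only now does the question of height make sense. The climb comes out as a barrier above the reactant that comes to 71.5 kcal/mol. How do the two sides compare? The computed answer is a reaction energy of 34.4 kcal/mol. For the way back, the calculation finds a reverse barrier of 37.1 kcal/mol above the separate products.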